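`F[C:5]([CH:4]=[CH2:3])=[CH2:8].O=C1C=CC(=O)[CH:9]=[C:6]1F`

Student: If a paper quotes one barrier for this cycloaddition, how high is that barrier at the other levels?

Start with the bonds. Two new bonds must be made: C3-C6 forms and C8-C9 forms. They join the ends of the diene `[CH2:3]=[CH:4][C:5](=[CH2:8])F` to the fluorine-bearing double bond of the quinone `O=C1C=CC(=O)[C:6](F)=[CH:9]1`. Inside the diene, C3-C4 drops to a single bond and C5-C8 drops to a single bond, while C4-C5 rises to a double bond. In the quinone, C6-C9 drops to a single bond. With labels, the whole step is `F[C:5]([CH:4]=[CH2:3])=[CH2:8].O=C1C=CC(=O)[CH:9]=[C:6]1F>>O=C1C=CC(=O)[C@@H:9]2[CH2:8][C:5](F)=[CH:4][CH2:3][C@:6]12F`. C5 carries a fluorine in the diene, and C6 carries a fluorine in the quinone. In the product `O=C1C=CC(=O)[C@@:6]2(F)[CH2:3][CH:4]=[C:5](F)[CH2:8][C@@H:9]12`, C6 and C9 are the two atoms shared by the old ring and the new one.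

At the saddle point the reacting atoms C3, C4, C5, C8, C9 and C6 form a ring of six atoms, and the approach is endo.

Now to your question. The saddle point and the minima on both sides were optimised at B3LYP-D3(BJ)/def2-SVP, and each of the other levels was then applied as a single point on those structures. What does each level make of the climb from the two separate molecules to the saddle point? A convention is needed before any energy: the level is B3LYP-D3(BJ)/def2-SVP in the gas phase and the energies are given in electronic energy, unless something else is named; a barrier is counted from the separated molecules.

As for the barriers, with the saddle point and the minima on both sides kept as optimised at B3LYP-D3(BJ)/def2-SVP, the barrier in electronic energy above the separated molecules in the gas phase comes to 10.4 kcal/mol at B3LYP-D3(BJ)/def2-SVP, 21.9 kcal/mol at B3LYP/6-31G(d) and 16.6 kcal/mol at M06-2X/def2-TZVP.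

What about the energy of the product relative to the two starting molecules? For the geometry's own level the calculation finds a -43.7 kcal/mol reaction energy in electronic energy between the separate, relaxed molecules of the two sides at B3LYP-D3(BJ)/def2-SVP in the gas phase. The second level yields a -33.3 kcal/mol reaction energy in electronic energy between the separate, relaxed molecules of the two sides at B3LYP/6-31G(d)//B3LYP-D3(BJ)/def2-SVP in the gas phase. The third level has a -43.2 kcal/mol reaction energy in electronic energy between the separate, relaxed molecules of the two sides at M06-2X/def2-TZVP//B3LYP-D3(BJ)/def2-SVP in the gas phase.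

How far does each of the other two barriers stand from that of the geometry's own level? Taking the levels in the same order, in electronic energy in the gas phase, the change from B3LYP-D3(BJ)/def2-SVP to B3LYP/6-31G(d)//B3LYP-D3(BJ)/def2-SVP raises the barrier, counted from the separated molecules, by 11.4 kcal/mol. For the remaining level, in electronic energy in the gas phase, the change from B3LYP-D3(BJ)/def2-SVP to M06-2X/def2-TZVP//B3LYP-D3(BJ)/def2-SVP raises the barrier, counted from the separated molecules, by 6.2 kcal/mol.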